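`CC/[C:4](=[N:5]\C)[C:9](C)=[N+:2]=[N-:1]`

Bonds that have to be made or reworked here, by label: N5-N1, C4-C9, N5-C4, C9-N2 and N2-N1, all in `CC/[C:4](=[N:5]\C)[C:9](C)=[N+:2]=[N-:1]>>CC[c:4]1[n:5](C)[n:1][n:2][c:9]1C`. As drawn, from left to right, this step is a ring closure of an alpha-diazoimine to a 1,2,3-triazole.

Start with the reactant, an open chain with no ring anywhere. C4 is the imine carbon: it carries an ethyl group, a double bond to N5 and a single bond to C9. N5 is the imine nitrogen; it carries a methyl group, and its only other neighbour is C4. C9 is the diazo carbon: it carries a methyl group of its own and a double bond to N2. N2 in turn has a double bond to the terminal N1. Formal charges as drawn are plus on N2 and minus on N1, which leaves the molecule neutral overall. Read along the backbone, the atoms run N5, C4, C9, N2, N1, with N5 and N1 at the two ends of that five-atom stretch.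

The one new bond is N5-N1, and it joins those two ends. Written with localised bonds, the product has N5-C4 and C9-N2 each dropped to a single bond and C4-C9 risen to a double bond, while N2 and N1 stay bonded to each other. Nothing is lost from the molecule and no hydrogen moves: one molecule goes in, and an isomer of it comes out. What is new in `CC[c:4]1[c:9](C)[n:2][n:1][n:5]1C` is the five-membered ring of C4, N5, N1, N2 and C9, with no formal charges left. On that ring C4 bears the ethyl group, N5 a methyl group and C9 a methyl group.

Geometries from B3LYP-D3(BJ)/def2-SVP; on them electronic energies in the gas phase, barriers from the reactant at its lowest located minimum. 7.7 kcal/mol at B3LYP-D3(BJ)/def2-SVP, 8.3 kcal/mol at ωB97M-V/def2-TZVP: this step's barrier moves by +0.6 kcal/mol between the two. Its class, 65 steps computed alike, has a median of +1.9 kcal/mol for that change, with eight of ten from +0.4 kcal/mol to +2.6 kcal/mol: this step lies inside that span. Add the class's median to a barrier at B3LYP-D3(BJ)/def2-SVP: in eight of ten or more of these steps the sum lay within 1.5 kcal/mol of the barrier at ωB97M-V/def2-TZVP; on a next step of the class allow for as much. On this step itself 7.7 kcal/mol with the median added gives 9.6 kcal/mol, 1.3 kcal/mol from the 8.3 kcal/mol at ωB97M-V/def2-TZVP: within that allowance; without the median added the miss is 0.6 kcal/mol; this step is one of the 65 steps counted.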